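Bonds to keep track of in `C[c:9]1[n:7][n:2][n:4](-c2ccc(-c3cccc(F)c3)cc2)[n:5]1>>C[C:9]#[N+:5][N-:4]c1ccc(-c2cccc(F)c2)cc1.[N:7]#[N:2]`: C9-N7 and N4-N2 have to break, and the drawing makes no new bond between atoms that were apart. The left side is a five-membered ring of C9, N7, N2, N4 and N5, with the methyl group on C9 and the fluorobiphenyl group on N4. On the right, N7 and N2 have gone off as dinitrogen, and N2-N7 is drawn as its triple bond. What stays is an open chain running from C9 through N5 to N4, drawn with a triple bond C9-N5, a positive charge on N5 and a negative charge on N4.

As drawn, from left to right, this step is a loss of dinitrogen from a 2,5-disubstituted tetrazole to a nitrile imine.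

Note to self on the geometries: the saddle point and the minima on both sides were optimised at B3LYP-D3(BJ)/def2-SVP, in the gas phase. The other two levels, B3LYP-D3(BJ)/6-31G(d) and ωB97X-D/def2-SVP, are single points on those geometries. Open questions for later: how high is the saddle point above the tetrazole at each level? How far apart do the levels put it? And what does each level make of the energy gap between the two sides?

Barriers are counted from the reactant at its lowest located minimum; unless something else is named they are given in electronic energy, in the gas phase, at B3LYP-D3(BJ)/def2-SVP. Start with the geometry's own level: the calculation gives the step a barrier in electronic energy above the reactant at its lowest located minimum at B3LYP-D3(BJ)/def2-SVP in the gas phase that comes to 38.7 kcal/mol. Swapping only the basis set, on those same geometries the step has a barrier in electronic energy above the reactant at its lowest located minimum at B3LYP-D3(BJ)/6-31G(d)//B3LYP-D3(BJ)/def2-SVP in the gas phase that comes to 38.2 kcal/mol. Swapping the functional and keeping the basis set, on the same geometries the step has a barrier in electronic energy above the reactant at its lowest located minimum at ωB97X-D/def2-SVP//B3LYP-D3(BJ)/def2-SVP in the gas phase that comes to 49.5 kcal/mol.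

Now the right side of the drawing against the left, in the same order of levels. The geometry's own level has the step at a reaction energy in electronic energy between the separate, relaxed molecules of the two sides at B3LYP-D3(BJ)/def2-SVP in the gas phase that comes to 21.3 kcal/mol. With the other basis set, on those same geometries the step has a reaction energy in electronic energy between the separate, relaxed molecules of the two sides at B3LYP-D3(BJ)/6-31G(d)//B3LYP-D3(BJ)/def2-SVP in the gas phase that comes to 23.2 kcal/mol. With the other functional, on the same geometries the step has a reaction energy in electronic energy between the separate, relaxed molecules of the two sides at ωB97X-D/def2-SVP//B3LYP-D3(BJ)/def2-SVP in the gas phase that comes to 28.0 kcal/mol.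

Last, the shifts of the barrier against the geometry's own level. In electronic energy in the gas phase, the change from B3LYP-D3(BJ)/def2-SVP to B3LYP-D3(BJ)/6-31G(d)//B3LYP-D3(BJ)/def2-SVP moves the barrier, counted from the reactant at its lowest located minimum, by 0.5 kcal/mol, which counts as about the same. For the other functional, in electronic energy in the gas phase, the change from B3LYP-D3(BJ)/def2-SVP to ωB97X-D/def2-SVP//B3LYP-D3(BJ)/def2-SVP raises the barrier, counted from the reactant at its lowest located minimum, by 10.8 kcal/mol. Outside that comparison, for steps of this kind the more reliable ωB97M-V/def2-TZVP puts the reaction energy about 6 kcal/mol lower than ωB97X-D/def2-SVP does, which would make it about +22 kcal/mol for this step. ωB97X-D/def2-SVP puts the barriers of this class too high, and here B3LYP-D3(BJ)/def2-SVP happens to be the better guide: in the gas phase it gives this step an electronic barrier of 38.7 kcal/mol above the reactant at its lowest located minimum.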